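A: When people quote "the barrier" of this step, which number do they mean?

B: Begin with the groups on the reacting atoms in `CC[c:2]1[n:1][n:7][cH:8][n:3][n:5]1.C[C:9](C)=[CH:4]CC#N>>CC[C@@:2]12[N:1]=[N:7][C@@H:8]([N:3]=[N:5]1)[C:9](C)(C)[C@@H:4]2CC#N`. In the ring, C2 carries the ethyl group and C8 carries a hydrogen, and these two carbons stand across the ring from each other. In the other molecule, C9 carries two methyl groups, while C4 carries a hydrogen and a methylene with the cyano group on it. Two new bonds appear in the drawing: C2-C4 forms and C8-C9 forms. C4-C9 drops to a single bond, and N1-N7 and N5-N3 each rise to a double bond. The step drawn here, read from left to right, is a Diels-Alder reaction of an azine with an alkene or allene.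

What is open? How high is the saddle point between these structures? From which starting point is its height counted? And how does the number move with the level of theory and the medium?

Unless the sentence names something else, read every energy as electronic energy at ωB97M-V/def2-TZVP on geometries from B3LYP-D3(BJ)/def2-SVP in the gas phase and every barrier as measured from the separated molecules. The calculation gives the saddle point a barrier of 14.6 kcal/mol above the separated molecules, in electronic energy at ωB97M-V/def2-TZVP//B3LYP-D3(BJ)/def2-SVP in the gas phase.

Take the second question next. The same saddle point then carries a barrier of 21.1 kcal/mol above the complex of the two partners, in electronic energy at ωB97M-V/def2-TZVP//B3LYP-D3(BJ)/def2-SVP in the gas phase. As for how far apart the two zeros lie, counted from the complex of the two partners the barrier in electronic energy at B3LYP-D3(BJ)/def2-SVP in the gas phase is 8.9 kcal/mol higher than counted from the separated molecules. One caution: in a basis of this size each partner borrows the other's basis functions once the two are close, which lowers the complex and the transition state by a few kcal/mol against the separated molecules (basis-set superposition).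

Now keep the structures and change the level of theory. One set of structures, the saddle point and the minima on both sides as optimised at B3LYP-D3(BJ)/def2-SVP, gives a barrier in electronic energy above the separated molecules in the gas phase of 10.1 kcal/mol at B3LYP-D3(BJ)/def2-SVP, 24.0 kcal/mol at B3LYP/6-31G(d), 6.9 kcal/mol at PBE0-D3(BJ)/def2-SVP, 12.9 kcal/mol at ωB97X-D/def2-SVP and 14.6 kcal/mol at ωB97M-V/def2-TZVP. Each of the others can be set against the level of the geometries. Taking them in turn, from B3LYP-D3(BJ)/def2-SVP to B3LYP/6-31G(d)//B3LYP-D3(BJ)/def2-SVP the barrier, counted from the separated molecules, rises by 13.9 kcal/mol; both barriers are in electronic energy in the gas phase. Next, from B3LYP-D3(BJ)/def2-SVP to PBE0-D3(BJ)/def2-SVP//B3LYP-D3(BJ)/def2-SVP the barrier, counted from the separated molecules, falls by 3.2 kcal/mol; both barriers are in electronic energy in the gas phase. Then, from B3LYP-D3(BJ)/def2-SVP to ωB97X-D/def2-SVP//B3LYP-D3(BJ)/def2-SVP the barrier, counted from the separated molecules, rises by 2.8 kcal/mol; both barriers are in electronic energy in the gas phase.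

Last comes the medium. For one solvent, going from the gas phase to a conductor-like polarizable continuum model of toluene at B3LYP-D3(BJ)/def2-SVP, in electronic energy, moves the barrier, counted from the separated molecules, by 0.3 kcal/mol: the two values count as about the same. Next, going from the gas phase to the SMD (solvation model based on density) continuum model of toluene at B3LYP-D3(BJ)/def2-SVP, in electronic energy, raises the barrier, counted from the separated molecules, by 3.6 kcal/mol. For the other solvent, going from the gas phase to a conductor-like polarizable continuum model of acetonitrile at B3LYP-D3(BJ)/def2-SVP, in electronic energy, moves the barrier, counted from the separated molecules, by 0.3 kcal/mol: the two values count as about the same. Then, going from the gas phase to the SMD (solvation model based on density) continuum model of acetonitrile at B3LYP-D3(BJ)/def2-SVP, in electronic energy, raises the barrier, counted from the separated molecules, by 2.2 kcal/mol.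

Where does the step lead? The step ends in a -16.6 kcal/mol reaction energy between the minima at the two ends of the path, in electronic energy at ωB97M-V/def2-TZVP//B3LYP-D3(BJ)/def2-SVP in the gas phase. The same path shows a -10.6 kcal/mol reaction energy between the minima at the two ends of the path, in electronic energy at B3LYP-D3(BJ)/def2-SVP in the gas phase.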